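A: Start with the drawing, `N#C[CH2:6]/[CH:3]=[CH:5]\[CH:9]=[CH2:2]`. C6 carries the cyano group and the hydrogen H6, and it is joined to C3. From C3 the chain runs through C5 and C9 to the terminal methylene carbon C2.
B: And the product, `N#C/[CH:6]=[CH:3]/[CH:5]=[CH:9]\[CH3:2]`?
A: There the former H6 sits on C2, which has become a methyl group. H6-C6 breaks and H6-C2 forms. Along the chain, C6-C3 rises to a double bond and C3-C5 drops to a single bond. C5-C9 rises to a double bond and C9-C2 drops to a single bond. The cyano group now stands directly on a double bond.
B: One hydrogen moves from one end of a five-carbon chain to the other, then. How high is the barrier, and counted from where?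
A: The convention comes before any number: unless something else is named, an energy here is an electronic energy at ωB97M-V/def2-TZVP on geometries from B3LYP-D3(BJ)/def2-SVP in the gas phase, and a barrier is counted from the reactant at its lowest located minimum.
B: With that zero?
A: The saddle point stands for a 35.7 kcal/mol barrier in electronic energy above the reactant at its lowest located minimum at ωB97M-V/def2-TZVP//B3LYP-D3(BJ)/def2-SVP in the gas phase.
B: Is the lowest minimum of the reactant also the one that the path runs back into?
A: The path ends in a minimum of its own, and from that starting point the calculation finds a 33.8 kcal/mol barrier in electronic energy above the minimum at the reactant end of the path at ωB97M-V/def2-TZVP//B3LYP-D3(BJ)/def2-SVP in the gas phase.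
B: Same saddle point, two starting points, two numbers. What do other levels give on the same geometries?
A: Side by side, on the geometries optimised at B3LYP-D3(BJ)/def2-SVP, the saddle point's and those of the minima on both sides, the barrier in electronic energy above the reactant at its lowest located minimum in the gas phase comes to 31.2 kcal/mol at B3LYP-D3(BJ)/def2-SVP, 33.4 kcal/mol at B3LYP/6-31G(d), 30.5 kcal/mol at PBE0-D3(BJ)/def2-TZVP, 34.9 kcal/mol at ωB97X-D/6-311+G(d,p) and 35.7 kcal/mol at ωB97M-V/def2-TZVP.
B: And each measured against the level of the geometry itself?
A: For one of them, going from B3LYP-D3(BJ)/def2-SVP to B3LYP/6-31G(d)//B3LYP-D3(BJ)/def2-SVP, in electronic energy in the gas phase, raises the barrier, counted from the reactant at its lowest located minimum, by 2.2 kcal/mol.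
B: The next?
A: Going from B3LYP-D3(BJ)/def2-SVP to PBE0-D3(BJ)/def2-TZVP//B3LYP-D3(BJ)/def2-SVP, in electronic energy in the gas phase, moves the barrier, counted from the reactant at its lowest located minimum, by 0.6 kcal/mol, which counts as about the same.
B: And the remaining comparison?
A: Going from B3LYP-D3(BJ)/def2-SVP to ωB97X-D/6-311+G(d,p)//B3LYP-D3(BJ)/def2-SVP, in electronic energy in the gas phase, raises the barrier, counted from the reactant at its lowest located minimum, by 3.7 kcal/mol.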